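Which of the numbers quoted for this step is really the barrier?

Let us take it slowly, and start with the drawing: `COC[S-:3].COC(OC)[S:2][S:8]C>>COC[S:3][S:2]C(OC)OC.C[S-:8]`. S3 carries the negative charge and sits on a methylene carbon that also bears a methoxy group. S2 sits on a carbon that bears two methoxy groups and one hydrogen, and S8 carries a methyl group. On the left S2 is bonded to S8; on the right S2 is bonded to S3. So S3-S2 forms and S2-S8 breaks. As drawn, from left to right, this step is a thiol-disulfide exchange, in which a thiolate attacks one sulfur of a disulfide and the other sulfur leaves as a thiolate. This calculation treats one thiolate anion and one disulfide in a continuum model of the solvent, with no explicit solvent molecule and with no thiol or added base.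

Two questions stay open. In which kind of energy do we state the height of the saddle point between the two ends? And from which starting point do we count that height?

Take the plainest case as home base. Unless something else is named, an energy here is an electronic energy at ωB97M-V/def2-TZVP on geometries from B3LYP-D3(BJ)/ma-def2-SVP (with p functions on hydrogen) in a conductor-like polarizable continuum model of water and a barrier is counted from the separated molecules; the geometries were optimised in that medium too. On that footing the step has a barrier that comes to 9.9 kcal/mol in electronic energy above the separated molecules at ωB97M-V/def2-TZVP//B3LYP-D3(BJ)/ma-def2-SVP (with p functions on hydrogen) in a conductor-like polarizable continuum model of water.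

Now walk through the kinds of energy one at a time, keeping the same starting point. With zero-point energy the step has a barrier that comes to 10.2 kcal/mol in electronic energy with zero-point energy above the separated molecules at ωB97M-V/def2-TZVP//B3LYP-D3(BJ)/ma-def2-SVP (with p functions on hydrogen) in a conductor-like polarizable continuum model of water. Enthalpy brings a barrier that comes to 10.3 kcal/mol in enthalpy above the separated molecules at ωB97M-V/def2-TZVP//B3LYP-D3(BJ)/ma-def2-SVP (with p functions on hydrogen) in a conductor-like polarizable continuum model of water. Free energy comes next, in its harmonic form, and here the step has a barrier that comes to 21.8 kcal/mol in free energy (harmonic, 1 atm) above the separated molecules at ωB97M-V/def2-TZVP//B3LYP-D3(BJ)/ma-def2-SVP (with p functions on hydrogen) in a conductor-like polarizable continuum model of water.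

Low modes can get a treatment of their own. In the treatment after Grimme, each vibration's entropy lies between that of a harmonic oscillator and that of a free rotor, closer to the rotor the softer the vibration, while zero-point energy and enthalpy stay harmonic. That treatment yields a barrier that comes to 23.1 kcal/mol in free energy (low modes after Grimme, 1 atm) above the separated molecules at ωB97M-V/def2-TZVP//B3LYP-D3(BJ)/ma-def2-SVP (with p functions on hydrogen) in a conductor-like polarizable continuum model of water.

The standard state is the last setting to turn. For the harmonic treatment, the changed standard state yields a barrier that comes to 19.9 kcal/mol in free energy (harmonic, 1 M) above the separated molecules at ωB97M-V/def2-TZVP//B3LYP-D3(BJ)/ma-def2-SVP (with p functions on hydrogen) in a conductor-like polarizable continuum model of water. For the treatment of low modes, it yields a barrier that comes to 21.2 kcal/mol in free energy (low modes after Grimme, 1 M) above the separated molecules at ωB97M-V/def2-TZVP//B3LYP-D3(BJ)/ma-def2-SVP (with p functions on hydrogen) in a conductor-like polarizable continuum model of water.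

Now the starting point. The same saddle point also has a barrier that comes to 13.9 kcal/mol in electronic energy above the complex of the two partners at ωB97M-V/def2-TZVP//B3LYP-D3(BJ)/ma-def2-SVP (with p functions on hydrogen) in a conductor-like polarizable continuum model of water. Its harmonic counterpart is a barrier that comes to 16.7 kcal/mol in free energy (harmonic, 1 atm) above the complex of the two partners at ωB97M-V/def2-TZVP//B3LYP-D3(BJ)/ma-def2-SVP (with p functions on hydrogen) in a conductor-like polarizable continuum model of water. With the low modes treated as above, the step has a barrier that comes to 15.1 kcal/mol in free energy (low modes after Grimme, 1 atm) above the complex of the two partners at ωB97M-V/def2-TZVP//B3LYP-D3(BJ)/ma-def2-SVP (with p functions on hydrogen) in a conductor-like polarizable continuum model of water. Counted from the complex of the two partners the barrier in electronic energy at B3LYP-D3(BJ)/ma-def2-SVP (with p functions on hydrogen) in a conductor-like polarizable continuum model of water is 3.0 kcal/mol higher than counted from the separated molecules. The depth of the complex is no sharp number here: in a double-zeta basis close partners borrow each other's basis functions, and that lowers both the complex and the transition state by a few kcal/mol against the separated molecules.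

Last comes where the step leads. The step has a 2.4 kcal/mol reaction energy in electronic energy between the minima at the two ends of the path at B3LYP-D3(BJ)/ma-def2-SVP (with p functions on hydrogen) in a conductor-like polarizable continuum model of water. The path also has a 4.3 kcal/mol reaction energy in electronic energy between the minima at the two ends of the path at ωB97M-V/def2-TZVP//B3LYP-D3(BJ)/ma-def2-SVP (with p functions on hydrogen) in a conductor-like polarizable continuum model of water.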